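`C[C@@:6]1(c2ccccc2)[CH2:2][CH:1]=[N:3]1>>C/[C:6](c1ccccc1)=[N:3]\[CH:1]=[CH2:2]`

`C[C@@:6]1(C#N)[CH2:2][CH:1]=[N:3]1>>C/[C:6](C#N)=[N:3]\[CH:1]=[CH2:2]`

As drawn, from left to right, either reaction is a four-electron ring opening of a 1-azetine.

Both reactants contain the same four-membered ring, which runs from C6 through C2, C1 and N3 and back to C6. Within this ring, C1 and N3 are joined by a double bond, C1 carries one hydrogen, and C2 is a methylene carbon between C1 and C6. C6 is a quaternary carbon that bears a methyl group and is a stereocentre in each reactant. The bond changes are common to both members: C2-C6 breaks, and no new bond forms. C2-C1 rises to a double bond, N3-C6 rises to a double bond, and C1-N3 drops to a single bond. The one group that differs stands on C6: a phenyl group in the phenyl member and a cyano group in the cyano member. It is attached directly to a reacting atom, the carbon that belongs to both C2-C6 and N3-C6. The bonds inside this group are drawn alike on both sides of each reaction. Each product is an open-chain imine. Its C6 carries the methyl group and the varied group and is double-bonded to N3, and N3 bears a vinyl group built from C1 and C2.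

Both media use one set of geometries, optimised in the gas phase; for either member a barrier is the height above the reactant at its lowest located minimum; the barriers are given in electronic energy, all of them at B3LYP-D3(BJ)/def2-SVP; no lower barrier is named where the two lie within 1.0 kcal/mol.

In the gas phase one finds a barrier of 30.4 kcal/mol for the phenyl member and of 34.7 kcal/mol for the cyano member; the phenyl member's is the lower by 4.3 kcal/mol.

In a conductor-like polarizable continuum model of toluene the barrier is 30.6 kcal/mol for the phenyl member and 35.4 kcal/mol for the cyano member, a gap of 4.8 kcal/mol with the phenyl member as the lower.

With the change of medium the phenyl member's barrier moves by +0.2 kcal/mol and the cyano member's by +0.7 kcal/mol; taken as the cyano member's barrier less the phenyl member's, the gap is +4.3 kcal/mol in the gas phase and +4.8 kcal/mol in the conductor-like model of toluene, a move of 0.5 kcal/mol.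

Taking the counted pairs of the class together, 399 pairs of 336 reactions, 0.2 kcal/mol is the median size of a barrier's move and 0.2 kcal/mol that of a gap's; eight of ten gaps move by 0.5 kcal/mol or less; among the 266 pairs with a called gap in the gas phase the order is the same in the conductor-like model of toluene for 256, the other way round for none and too close to call for 10; this pair is among those counted.

When a further pair of the class is taken up, the gap in the conductor-like model of toluene is usually found within 0.5 kcal/mol of the gap in the gas phase; a barrier's own median move, 0.2 kcal/mol, does not exceed a gap's 0.2 kcal/mol; these numbers are on the change of medium alone, not on how true the continuum model is.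

Worked on this pair: a move of 0.5 kcal/mol, within the allowance of 0.5 kcal/mol; and the order stands: the lower barrier is the phenyl member's in the gas phase and in the conductor-like model of toluene.

How often such an estimate holds was counted on some computed cases of the class; for further cases it may hold less often.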